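The bonds to be made and broken stand in the drawing `CC(=O)OC[N+:5]([BH-:7](C)C)=[C:9](C)C>>CC(=O)OC[N:5]([B:7](C)C)[CH:9](C)C`: H7-C9 forms and B7-H7 breaks. As drawn, from left to right, this step is a hydride shift from boron to carbon in the Lewis adduct of a borane and an imine. The step starts from the Lewis adduct of the borane and the imine, and the B-N bond stays; the saddle point and the path are computed here for that adduct alone, in the gas phase.

In the reactant, N5 bears the acetoxymethyl group, is bonded to B7 and is drawn double to C9, with a formal plus charge on N5 and a formal minus charge on B7. B7 carries two methyl groups and H7, while C9 carries two methyl groups. B7 and C9 are both bonded to N5, so H7 has to pass between two neighbours of one atom. In the product, C9-N5 drops to a single bond and the formal charges are gone. What is open can be put plainly. At the transition state, how far has H7 left B7, and how close has it come to C9? How much of the change in bonding has taken place there? And how high does the path climb?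

The two ends of the path give the scale: the reactant has a B7-H7 distance of 1.23 Å at the reactant end of the path, and the product has an H7-C9 distance of 1.10 Å at the product end of the path. The optimised transition state has 1.97 Å for H7-C9 and 1.26 Å for B7-H7 at the transition state. A second measure comes from the bonding itself: bond orders are Wiberg bond orders in the IAO basis and charges are IAO charges, at B3LYP-D3(BJ)/def2-SVP. H7-C9 has made 9% of its change in bond order at the transition state, and B7-H7 has made 15% of its change in bond order. The two forming and breaking bonds have made 12% of their change in bond order on average; this is an early transition state. The two bonds at N5 appear in the same structure as C9-N5 with a bond order of 1.39 at the transition state and B7-N5 with a bond order of 0.64.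

Does charge gather on the carbon that receives H7? The calculation assigns C9 with a charge of 0.25 e at the reactant end of the path and C9 with a charge of 0.34 e at the transition state. The hydrogen itself appears as H7 with a charge of -0.06 e at the reactant end of the path and H7 with a charge of -0.03 e at the transition state. Along the route between the two ends, the path has a single stage.

That leaves the energies, which share one convention: the setting, unless another is named: free energy (low modes after Grimme, 1 atm), ωB97M-V/def2-TZVP//B3LYP-D3(BJ)/def2-SVP, the gas phase, with a barrier measured from the minimum at the reactant end of the path. The climb to the transition state comes out as a barrier of 20.9 kcal/mol above the minimum at the reactant end of the path, in free energy (low modes after Grimme, 1 atm) at ωB97M-V/def2-TZVP//B3LYP-D3(BJ)/def2-SVP in the gas phase. The step closes, in the calculation, with a reaction energy of -30.2 kcal/mol between the minima at the two ends of the path, in free energy (low modes after Grimme, 1 atm) at ωB97M-V/def2-TZVP//B3LYP-D3(BJ)/def2-SVP in the gas phase.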